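`CCO[C:3](=[O:5])[CH2:4][Si:2](C)(C)C`

Note to self: read the groups off the drawing before anything else. In the reactant, C4 is a methylene carbon that carries the trimethylsilyl group through Si2 and is joined on its other side to C3. C3 is the carbonyl carbon of an ethyl ester, with a double bond to O5 and a single bond to the ethoxy oxygen. The whole step as drawn: `CCO[C:3](=[O:5])[CH2:4][Si:2](C)(C)C>>CCO[C:3]([O:5][Si:2](C)(C)C)=[CH2:4]`. The step drawn here, read from left to right, is a 1,3-shift of a silyl group from carbon to oxygen.

The left-hand molecule is ethyl trimethylsilylacetate, an ester with silicon on the carbon next to its carbonyl group. The right-hand molecule is a ketene acetal, a terminal alkene whose inner carbon, C3, bears two oxygens: the ethoxy oxygen and O5. Si2-O5 is the new bond on the product side, and O5 ends up bonded to both C3 and Si2. Si2-C4 is gone, which leaves C4 with its two hydrogens and its link to C3. C4-C3 rises to a double bond. C3-O5 drops to a single bond.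

All energies are electronic energies in the gas phase; one set of geometries, optimised at B3LYP-D3(BJ)/def2-SVP, serves both levels; reaction energies are differences between the reactant and the product, each at its lowest located minimum. For this step the calculation gives a reaction energy of 3.9 kcal/mol at B3LYP/def2-SVP and of 4.8 kcal/mol at B3LYP-D3(BJ)/def2-SVP: a shift of +0.9 kcal/mol. Within the class, over 203 counted steps, the shift has its median at +1.4 kcal/mol; +0.2 kcal/mol to +2.8 kcal/mol holds eight of ten; this step, one of those counted, lies inside that span. For a further step of this class, add 1.4 kcal/mol to its reaction energy at B3LYP/def2-SVP to estimate the one at B3LYP-D3(BJ)/def2-SVP, usually to within 1.4 kcal/mol, as far as that span reaches from the median; the margin is on the shift between the two levels alone, not on how accurate either level is. On this step: 3.9 kcal/mol plus 1.4 kcal/mol gives 5.3 kcal/mol; at B3LYP-D3(BJ)/def2-SVP the calculation gives 4.8 kcal/mol, a gap of 0.5 kcal/mol, inside the margin.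

How often such an estimate holds was counted on some computed cases of the class; for further cases it may hold less often.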